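On one side stands `COC[NH2+:5][BH3-:4]`. Its nitrogen N5 carries a methoxymethyl group, the hydrogen H5 and the boron B4, and B4 carries H4 and two further hydrogens; as drawn, N5 bears the positive formal charge and B4 the negative one. On the other side stands `FC(F)(F)[C:3](c1ccco1)=[O:9]`. Its carbonyl carbon C3 carries a trifluoromethyl group and a furan ring, a five-membered ring joined to C3 through the carbon next to the ring oxygen, and O9 is the carbonyl oxygen.

The reaction as drawn is `COC[NH2+:5][BH3-:4].FC(F)(F)[C:3](c1ccco1)=[O:9]>>COC[NH:5][BH2:4].FC(F)(F)[C@@H:3](c1ccco1)[OH:9]`. The step drawn here, read from left to right, is a transfer of two hydrogens from an amine borane to a carbonyl group.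

Two bonds form, H5-O9 and H4-C3, and two break, H5-N5 and B4-H4. H5 thus moves from N5 to O9, and H4 moves from B4 to C3. C3-O9 drops to a single bond. On the right side of the drawing, N5 and B4 carry no formal charge, and C3 carries four different groups: the trifluoromethyl group, the furan ring, the former H4 and the oxygen O9 with the former H5.

In what comes, unless the sentence names something else, read every energy as electronic energy at B3LYP-D3(BJ)/def2-SVP in the gas phase and every barrier as measured from the complex of the two partners. Throughout, the charges are IAO charges and the bond orders are of Wiberg's kind, in the IAO basis.

The atoms to look at are H5 on N5 and H4 on B4, with O9 and C3 as the atoms they are bound for. 26% into the stretch of the path in which the bonds change, the electronic energy at B3LYP-D3(BJ)/def2-SVP in the gas phase stands at 5.9 kcal/mol above the complex of the two partners; H5-O9 is 1.65 Å long (bond order 0.11), H4-C3 is 1.77 Å long (0.14), H5-N5 is 1.05 Å long (0.78), B4-H4 is 1.25 Å long (0.78).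

Where does the transition state lie? 43% of the stretch of the path in which the bonds change lies before the transition state.

How high is the climb to it? The calculation gives an 8.4 kcal/mol barrier in electronic energy above the complex of the two partners at B3LYP-D3(BJ)/def2-SVP in the gas phase. Beside that stands an 11.3 kcal/mol barrier in electronic energy above the complex of the two partners at ωB97M-V/def2-TZVP//B3LYP-D3(BJ)/def2-SVP in the gas phase.

How far have the four forming and breaking bonds moved at that point? At the transition state the four forming and breaking bonds stand, on average, at 37% of their change in bond order; under 40% counts as early and over 60% as late, so it is early; the per cent of the stretch measures something else, the place on the way.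

Do H5-O9 and H5-N5 change together or one after the other? Along the path H5-O9 and H5-N5 change together. The path has a single stage.

And how do the bonds at H4 stand against H5-N5 at the transition state? At the transition state, H4-C3 is further along than H5-N5, and B4-H4 is further along than H5-N5 at the transition state.

Beyond the transition state, the atoms to look at are O9 and C3, which take up H5 and H4. 99% into the stretch of the path in which the bonds change, the electronic energy at B3LYP-D3(BJ)/def2-SVP in the gas phase stands at 9.9 kcal/mol below the complex of the two partners; H5-O9 is 0.98 Å long (bond order 0.80), H4-C3 is 1.11 Å long (0.85), H5-N5 is 1.98 Å long (0.07), B4-H4 is 1.92 Å long (0.06). The path goes on beyond the point at 99% of that stretch: the energy there is still 7.9 kcal/mol above the minimum at the product end of the path. The step has a reaction energy that comes to -17.8 kcal/mol in electronic energy between the minima at the two ends of the path at B3LYP-D3(BJ)/def2-SVP in the gas phase.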